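We begin with the bonds that form and break, and we put the step on the board: `[Cu:3]<-1([B:5]2OCCO2)(<-[CH:4]([C@@](/C=C/c2ccc3c(c2)[nH]c(=S)o3)(CCC=C(C)C)C)=[CH2:2]1)<-[C:1]1N(C=CN1c1c(C)cccc1C)c1c(C)cccc1C>>[Cu:3]([C@@H:4]([CH2:2][B:5]1OCCO1)[C@](CCC=C(C)C)(/C=C/c1ccc2c([nH]c(o2)=S)c1)C)<-[C:1]1N(c2c(C)cccc2C)C=CN1c1c(cccc1C)C`

As the drawing has it, C2-B5 forms, and Cu3-B5 and Cu3-C2 break. The step is an insertion of an alkene into a copper-boron bond that leaves copper on the inner carbon. At the start Cu3 bears a dixylyl imidazolylidene carbene and a boryl group. On the alkene, C2 is the terminal carbon, and C4 carries a quaternary carbon with a methyl group, a prenyl-like chain and a styryl-type arm. OrbMol v2 (a neural network potential) provided both energies and geometries; OrbMol v2 was fitted to ωB97M-V/def2-TZVPD, and a small network trained at this level on similar steps corrected energies and geometries alike. All three points were calculated with paired spins, as a singlet. The drawing set the direction of addition, the calculation did not find it, and the direction that puts Cu3 on C2 is not covered here. No other reactive group of the molecule was examined.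

The forecaster had the drawing, the kind of step, the method and a note on the starting form, but no number. The forecaster reasoned that boron, a strong sigma donor with an empty p orbital only partly filled by its ring oxygens, acted as a nucleophilic migrating group that readily reached the nearby terminal carbon C2. It judged the carbene a strong, non-labile donor that pushed electron density towards copper and the Cu3-B5 bond, with xylyl wings that could rotate away and add only modestly to the barrier. It expected a shallow starting complex, as a filled-shell metal held the unactivated alkene only weakly. It pictured boron attacking the unhindered C2 through a cyclic arrangement while copper slid onto C4. It reasoned that crowding at C4, a secondary carbon directly beside the quaternary centre, hindered the Cu3-C4 bond and put the barrier above that of a simple terminal alkene. It judged the exchange of a copper-boron bond and a pi bond for strong carbon-boron and copper-carbon sigma bonds clearly downhill, trimmed by strain at the secondary alkyl copper and by loss of the side-on hold. It placed the saddle point early to middling, with boron still substantially held by copper.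

Now we turn to the calculation. What happens to Cu3-B5 on the way up? Cu3-B5 is 2.04 Å in the first minimum and 2.06 Å at the saddle point. For Cu3-B5 at the transition state the forecast came to 2.17 Å, 0.11 Å too long. And where does copper go? Cu3-C2 runs from 2.01 Å in the first minimum to 2.00 Å in the transition structure and to 2.96 Å in the second minimum. In the first minimum Cu3-C4 is 2.10 Å, at the saddle point 2.00 Å, in the second minimum 1.96 Å. At the saddle point C4-C2 comes to 1.48 Å; it is 1.39 Å in the first minimum and 1.55 Å in the second minimum. At the transition state Cu3-C1 is 1.89 Å; it is 1.96 Å in the first minimum and 1.93 Å in the second minimum. In the second minimum C2-B5 measures 1.55 Å. The saddle-point length of C2-B5 is left out, as the method fixes it less well.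

Barriers are counted from the first minimum, in gas-phase electronic energy. The computation gives an activation barrier of 10.1 kcal/mol. The barrier rests on one initial conformer. The guess of 14.0 kcal/mol for the barrier lay 3.9 kcal/mol too high. The step ends 25.9 kcal/mol below its start. The forecast of -23.0 kcal/mol for the end minus the start lay 2.9 kcal/mol too high. We also write down a return barrier of 36.0 kcal/mol. The earlier and later steps of the cycle were left out.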